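Look at the reactant, `C[C:4](=[CH2:6])[O:9][CH2:1]/[CH:8]=[CH:3]/Oc1ccccc1`. What sits on the reacting atoms? C4 carries a methyl group and is double-bonded to the methylene end C6. C4 also holds O9, and O9 leads on to the methylene carbon C1. From C1 you step to C8, and C8 is double-bonded to C3, with that double bond drawn trans. C3 is the atom with the substituent: a phenoxy group, joined through its own oxygen. C8 has no substituent at all. Count along the chain and you meet six atoms: C6, C4, O9, C1, C8, C3. The two ends of that chain, C6 and C3, are the atoms that meet.

What happens to them? Here is the reaction as drawn: `C[C:4](=[CH2:6])[O:9][CH2:1]/[CH:8]=[CH:3]/Oc1ccccc1>>C[C:4]([CH2:6][C@H:3](Oc1ccccc1)[CH:8]=[CH2:1])=[O:9]`. C6-C3 forms and O9-C1 breaks. C4-O9 rises to a double bond, which gives a ketone, and C1-C8 rises to a double bond, which gives a terminal vinyl group. C6-C4 and C8-C3 each drop to a single bond. C3 ends up as a stereocentre bearing the phenoxy group, the vinyl group and the new carbon chain.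

Where, then, is the fork? The bonds are the same on both routes, and the same product is drawn at the end of each. What differs is the shape of the transition state, where the six reacting atoms form a ring. On one path they lie roughly as in the chair form of cyclohexane, on the other roughly as in its boat form. Call these the chair path and the boat path.

Here is how a forecaster reasoned from the structures alone. The forecaster reasoned that a chair arrangement would normally lie below a boat because the boat would suffer eclipsing along the two bonds being made and broken. It thought that the phenoxy group on C3 would reinforce that ordering. It reasoned that the trans double bond would place this group comfortably in the chair and less comfortably in the boat. The forecaster expected that the chair path would have the lower barrier, and that the gap would be somewhat larger than for the parent without that group.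

The level is ωB97M-V/def2-TZVP//B3LYP-D3(BJ)/def2-SVP in the gas phase, the energies are given in electronic energy and a barrier is counted from the reactant at its lowest located minimum, unless something else is named. The blind forecast that the chair path would have the lower barrier holds: the barrier in electronic energy above the reactant at its lowest located minimum at ωB97M-V/def2-TZVP//B3LYP-D3(BJ)/def2-SVP in the gas phase on the chair path, 31.4 kcal/mol, is lower than that on the boat path, 33.9 kcal/mol. On the size of the gap, the blind forecast of 5.0 kcal/mol for the gap by which the chair path would lie below the other, both barriers taken in electronic energy above the reactant at its lowest located minimum at ωB97M-V/def2-TZVP//B3LYP-D3(BJ)/def2-SVP in the gas phase, came out 2.5 kcal/mol too large. The chair path is favoured over the boat path, of the paths computed, and the barrier in electronic energy above the reactant at its lowest located minimum at ωB97M-V/def2-TZVP//B3LYP-D3(BJ)/def2-SVP in the gas phase of the boat path lies 2.5 kcal/mol above that of the chair path.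

And with the method used for the geometries? The barrier in electronic energy above the reactant at its lowest located minimum at B3LYP-D3(BJ)/def2-SVP in the gas phase on the chair path, 25.8 kcal/mol, is lower than that on the boat path, 27.8 kcal/mol.

What about the end point? Both paths arrive at `C=C[C@H](CC(C)=O)Oc1ccccc1`, and the reaction energy in electronic energy between the reactant and the product, each at its lowest located minimum at ωB97M-V/def2-TZVP//B3LYP-D3(BJ)/def2-SVP in the gas phase on the chair path, -19.4 kcal/mol, and that on the boat path, -19.4 kcal/mol, are about the same.

Now go back to the two saddle points and take the two drawn changes in turn. Begin with the new carbon-carbon bond: C6-C3 at the boat transition state, 2.47 Å, is longer than that bond at the chair transition state, 2.39 Å. Then comes the carbon-oxygen bond that breaks: O9-C1 at the chair transition state, 1.98 Å, is shorter than that bond at the boat transition state, 2.02 Å. Bond orders are Wiberg bond orders in the IAO basis and charges are IAO charges, at B3LYP-D3(BJ)/def2-SVP. How far has each bond come on its way? At the chair transition state, O9-C1 is further along than C6-C3, and O9-C1 is further along than C6-C3 at the boat transition state. The transition state is central in both paths.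

What about the charges on the reacting atoms? The two paths are about the same in the charge on C6, the charge on O9, the charge on C1 and the charge on C3, all at the transition state.

And the distance between the two atoms that meet at the transition state: does it go along with the barrier?

In this pair the lower barrier in electronic energy above the reactant at its lowest located minimum at ωB97M-V/def2-TZVP//B3LYP-D3(BJ)/def2-SVP in the gas phase goes with the shorter C6-C3 distance at the transition state.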